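`O=[C:6]1[CH:1]=[CH:8][C@@H:2]1F`

We have one bond to break and none to make on the board: C6-C2 breaks in `O=[C:6]1[CH:1]=[CH:8][C@@H:2]1F>>O=[C:6]=[CH:1]/[CH:8]=[CH:2]\F`. That bond joins the carbonyl carbon C6 to C2, the ring carbon that carries the fluorine. The reactant holds a four-membered carbon ring, and the product is an open chain of four carbons with the oxygen at one end and the fluorine at the other. The drawing asks for changes along the rest of the ring too: C6-C1 rises to a double bond, C8-C2 rises to a double bond, and C1-C8 drops to a single bond.

As drawn, from left to right, this step is an electrocyclic ring opening of a cyclobutenone to a vinylketene.

So let us write our questions up. How high is the saddle point between these two structures? From which point do we count it? How far does the number move when we keep the geometries and change the level, and how far when we put a continuum medium around the molecule?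

We need a convention for the count, so we fix it now: the level is ωB97M-V/def2-TZVP//B3LYP-D3(BJ)/def2-SVP in the gas phase, the energies are given in electronic energy and a barrier is counted from the reactant at its lowest located minimum, unless something else is named. Now for the height itself. The calculation gives a 37.6 kcal/mol barrier at ωB97M-V/def2-TZVP//B3LYP-D3(BJ)/def2-SVP in the gas phase, in electronic energy, above the reactant at its lowest located minimum. The end of the path itself offers a starting point of its own, and for that one we write down a 37.6 kcal/mol barrier at ωB97M-V/def2-TZVP//B3LYP-D3(BJ)/def2-SVP in the gas phase, in electronic energy, above the minimum at the reactant end of the path.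

Now we leave the geometries alone and turn to the level. The barrier in electronic energy above the reactant at its lowest located minimum in the gas phase, always with the saddle point and the minima on both sides as optimised at B3LYP-D3(BJ)/def2-SVP, comes to 33.9 kcal/mol at B3LYP-D3(BJ)/def2-SVP, 34.5 kcal/mol at B3LYP-D3(BJ)/6-31G(d), 37.7 kcal/mol at M06-2X/6-31G(d), 36.2 kcal/mol at PBE0-D3(BJ)/def2-TZVP and 37.6 kcal/mol at ωB97M-V/def2-TZVP. Let us take the shifts one at a time, starting with the pair that share a functional: set against B3LYP-D3(BJ)/def2-SVP, B3LYP-D3(BJ)/6-31G(d)//B3LYP-D3(BJ)/def2-SVP moves the barrier, counted from the reactant at its lowest located minimum, by 0.6 kcal/mol: the two values count as about the same; both barriers are in electronic energy in the gas phase. Next on the board: set against B3LYP-D3(BJ)/def2-SVP, M06-2X/6-31G(d)//B3LYP-D3(BJ)/def2-SVP raises the barrier, counted from the reactant at its lowest located minimum, by 3.8 kcal/mol; both barriers are in electronic energy in the gas phase. The third entry joins it: set against B3LYP-D3(BJ)/def2-SVP, PBE0-D3(BJ)/def2-TZVP//B3LYP-D3(BJ)/def2-SVP raises the barrier, counted from the reactant at its lowest located minimum, by 2.3 kcal/mol; both barriers are in electronic energy in the gas phase.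

What happens once a continuum surrounds the molecule? We begin with the nonpolar medium, in its two models: going from the gas phase to a conductor-like polarizable continuum model of toluene at B3LYP-D3(BJ)/def2-SVP, in electronic energy, moves the barrier, counted from the reactant at its lowest located minimum, by 0.8 kcal/mol: the two values count as about the same, and going from the gas phase to the SMD (solvation model based on density) continuum model of toluene at B3LYP-D3(BJ)/def2-SVP, in electronic energy, raises the barrier, counted from the reactant at its lowest located minimum, by 1.6 kcal/mol. Then we turn to the polar medium, again in two models: going from the gas phase to a conductor-like polarizable continuum model of acetonitrile at B3LYP-D3(BJ)/def2-SVP, in electronic energy, raises the barrier, counted from the reactant at its lowest located minimum, by 1.4 kcal/mol, and going from the gas phase to the SMD (solvation model based on density) continuum model of acetonitrile at B3LYP-D3(BJ)/def2-SVP, in electronic energy, raises the barrier, counted from the reactant at its lowest located minimum, by 2.2 kcal/mol.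

Where does the step lead us? The opening has a -5.2 kcal/mol reaction energy at ωB97M-V/def2-TZVP//B3LYP-D3(BJ)/def2-SVP in the gas phase, in electronic energy, between the minima at the two ends of the path. It also has a -9.4 kcal/mol reaction energy at B3LYP-D3(BJ)/def2-SVP in the gas phase, in electronic energy, between the minima at the two ends of the path.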